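`CO[C:8](C)=[C:6]=O.c1csc([CH:3]=[O:4])c1>>CO[C@@:8]1(C)[C:6](=O)[O:4][C@@H:3]1c1cccs1`

`CO[C:8](C)=[C:6]=O.Fc1ccc([CH:3]=[O:4])cc1>>CO[C@:8]1(C)[C:6](=O)[O:4][C@H:3]1c1ccc(F)cc1`

Taken from left to right as drawn, the one reaction is a [2+2] cycloaddition of a ketene with a carbonyl compound to a beta-lactone and so is the other.

Start with what the 2-thienyl member and the 4-fluorophenyl member share: the left-hand side of each holds one and the same ketene, with a methoxy group and a methyl group on C8, C8 double-bonded to C6, and C6 double-bonded to its oxygen. Beside the ketene stands an aldehyde, whose carbon C3 is double-bonded to O4. The right-hand side of each is a single molecule, a beta-lactone with a four-membered ring. That ring runs C8, C6, O4, C3 and back to C8. Two bonds form, the same two in both reactions: C8-C3 and C6-O4. C8-C6 drops to a single bond, and C3-O4 drops to a single bond. O4 is now the ring oxygen, and C6 is the ring's carbonyl carbon.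

The one group that differs stands on C3. In the 2-thienyl member it is a thiophene ring, joined to C3 through the ring carbon next to sulfur. In the 4-fluorophenyl member it is a benzene ring, joined to C3 with fluorine on the ring carbon opposite the point of attachment. On the left-hand side that group sits directly on the aldehyde carbon, an atom whose bonds change. On the right-hand side it sits on C3 as well, now a ring carbon bonded to both O4 and C8. The sulfur and the fluorine are further off, on both sides.

Structures are not part of the comparison: reactants and products are those of B3LYP-D3(BJ)/def2-SVP, and so are the harmonic frequencies; neither the level nor the medium changes: each number is a reaction energy at B3LYP-D3(BJ)/def2-SVP in the gas phase; two reaction energies within 1.0 kcal/mol of each other are too close to call; otherwise the more negative one is named as the lower; one definition serves both members: right-hand side less left-hand side, taken between the separate, relaxed molecules of the two sides; in the zero-point-corrected energy each molecule's electronic energy is raised by the zero-point energy of its harmonic vibrations.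

The 2-thienyl member has a reaction energy of -37.2 kcal/mol in electronic energy, the 4-fluorophenyl member one of -38.3 kcal/mol; the difference comes to 1.1 kcal/mol, and the lower value belongs to the 4-fluorophenyl member.

The 2-thienyl member's reaction energy in the zero-point-corrected energy amounts to -33.1 kcal/mol, the 4-fluorophenyl member's to -34.2 kcal/mol; the 4-fluorophenyl member's reaction energy is the lower of the two, by 1.1 kcal/mol.

Run the 4-fluorophenyl member's reaction forwards and the 2-thienyl member's backwards, on paper: the energy of that exchange is the 4-fluorophenyl member's reaction energy less the 2-thienyl member's.

The shifts from electronic energy to the zero-point-corrected energy are +4.1 kcal/mol (the 2-thienyl member) and +4.1 kcal/mol (the 4-fluorophenyl member); the difference is -1.1 kcal/mol both times: unchanged to the tenth.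

From 357 reactions of this class 461 pairs were formed and counted: a pair's difference changes by a median of 0.2 kcal/mol, against 4.8 kcal/mol for a reaction energy alone, both as sizes; in eight pairs out of ten the change is 0.4 kcal/mol or less; ranking is possible in electronic energy for 393 pairs: in the zero-point-corrected energy the ranking comes out the same in 388, opposite in none, too close to call in 5; that count includes this pair.

If the pair is a new one of this class, the difference in electronic energy serves as the estimate in the zero-point-corrected energy, to within 0.4 kcal/mol eight times out of ten; the lower member stays the lower in 388 of 393 pairs that can be ranked; one reaction energy alone shifts by 4.8 kcal/mol in the median, at least double the 0.2 kcal/mol of a difference; what is measured is the change of the kind of energy, not the error of the harmonic treatment.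

The rule holds exactly here: the difference is the same to the tenth at both settings; and the 4-fluorophenyl member keeps the lower reaction energy from electronic energy to the zero-point-corrected energy.

How often such an estimate holds was counted on some computed cases of the class; for further cases it may hold less often.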